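Note to self: start at the reactant end of the path, where no bond has begun to change: `FC(F)(F)[C:3]#[N+:1][S-:5].O=S(=O)(c1ccc(Cl)cc1)[C:2]#[N:8]>>O=S(=O)(c1ccc(Cl)cc1)[c:2]1[s:5][n:1][c:3](C(F)(F)F)[n:8]1`. As drawn, from left to right, this step is a 1,3-dipolar cycloaddition of a nitrile sulfide to a nitrile.

The left partner, `FC(F)(F)[C:3]#[N+:1][S-:5]`, is trifluoroacetonitrile sulfide. Its reacting atoms run C3, N1, S5 in a row. C3 and N1 are joined by a triple bond as drawn, N1 carries the formal positive charge, and S5 carries the formal negative charge. S5 is terminal, with N1 as its sole neighbour. C3 bears the trifluoromethyl group.

The right partner, `[N:8]#[C:2]S(=O)(=O)c1ccc(Cl)cc1`, is a sulfonyl cyanide. Its reacting atoms are C2 and N8, joined by a triple bond as drawn. N8 is terminal and bears nothing. C2 bears the sulfonyl group directly: the sulfur next to C2 has two oxygens and a para-chlorophenyl ring. So each of the two reacting carbons carries a group, trifluoromethyl on one and arylsulfonyl on the other, while S5 and N8 carry none. Neither partner has a hydrogen on or next to a reacting atom.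

Now across the arrow. Two bonds form, both between the partners. C3-N8 forms, joining the carbon end of the sulfide to the nitrogen of the cyanide. S5-C2 forms, joining the sulfur end to the cyano carbon. No bond breaks as drawn. C3-N1 and N8-C2 both stay in place as bonds of the product: triple as drawn in the partners, ring bonds on the right-hand side, and both are bonds whose order goes down over the step.

The product, `O=S(=O)(c1ccc(Cl)cc1)[c:2]1[n:8][c:3](C(F)(F)F)[n:1][s:5]1`, holds a five-membered thiadiazole ring. Walking round it gives C2, S5, N1, C3, N8 and back to C2. The trifluoromethyl group stands on C3, between N1 and N8, and the sulfonyl group stands on C2, between S5 and N8. The chlorophenyl ring and the sulfonyl oxygens are untouched: none of their bonds is among those that change.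

How far a bond has come means the share that it has made of its change in Wiberg bond order between the path's two ends; energies are electronic, at B3LYP-D3(BJ)/def2-SVP, in the gas phase, counted from the complex of the two partners. The barrier comes to 4.1 kcal/mol, the reaction energy to -60.6 kcal/mol. The saddle point has C3-N8 at 2.28 Å (bond order 0.18) and S5-C2 at 2.59 Å (bond order 0.23). At the saddle point the two forming bonds have come 16% of their way on the mean; its class, 55 steps computed alike, has a median of 20%, with eight of ten from 17% to 22%: this step lies at the lower edge of that span, within a point of its end. These steps split at their median reaction energy, -51.7 kcal/mol: the more downhill half has its saddle points at a median of 18%, the other half at 21%: in this class the bonds have come less far at the saddle points of the more downhill steps; this step is of the more downhill half. Three classes, computed alike and ordered by their median reaction energies, each with that median and, behind it, the median of how far the bonds have come at its saddle points: this step's own class, 55 steps: -51.7 kcal/mol, 20%; 450 steps of the kind a 1,3-dipolar cycloaddition of a sulfine (a thiocarbonyl oxide) to an alkene: -32.0 kcal/mol, 37%; 146 steps of the kind a 1,3-silyl shift of an allylsilane: +4.1 kcal/mol, 51%. A next step of this step's class has 3 points to allow for around the class's median: eight of ten or more of its steps keep within that; less far the more downhill that next step is. For steps of this kind the more reliable ωB97M-V/def2-TZVP puts the reaction energy about 8 kcal/mol lower than B3LYP-D3(BJ)/def2-SVP does, which would make it about -69 kcal/mol for this step. At ωB97M-V/def2-TZVP the median reaction energy for this step's class would be about -60 kcal/mol in place of -51.7 kcal/mol. At ωB97M-V/def2-TZVP the median reaction energy for the 1,3-dipolar cycloaddition of a sulfine to an alkene would be about -28 kcal/mol in place of -32.0 kcal/mol.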